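`CC[C:8](=[CH2:2])[CH:3]=[O:4].C1[CH:5]=[CH:9]1>>CC[C:8]1=[CH:3][O:4][C@@H:9]2C[C@@H:5]2[CH2:2]1`

`Br[C:8](=[CH2:2])[CH:3]=[O:4].C1[CH:5]=[CH:9]1>>Br[C:8]1=[CH:3][O:4][C@@H:9]2C[C@@H:5]2[CH2:2]1`

One class holds both reactions shown: taken from left to right as drawn, either one is a hetero-Diels-Alder reaction of a heterodiene with an alkene. Both reactions have the same three-membered ring on the left-hand side, `[CH:9]1=[CH:5]C1`, with its C5-C9 double bond. Its partner in each case is an open-chain molecule with a chain of four atoms, C2, C8, C3 and O4, joined by a C2-C8 double bond, a C8-C3 single bond and a C3-O4 double bond: `[CH2:2]=[C:8]([CH:3]=[O:4])CC` in the ethyl member and `[CH2:2]=[C:8](Br)[CH:3]=[O:4]` in the bromo member. The right-hand side of each reaction is one bicyclic molecule, `CC[C:8]1=[CH:3][O:4][C@@H:9]2C[C@@H:5]2[CH2:2]1` in the ethyl member and `Br[C:8]1=[CH:3][O:4][C@@H:9]2C[C@@H:5]2[CH2:2]1` in the bromo member, in which a six-membered ring of C2, C8, C3, O4, C9 and C5 shares C5-C9 with the three-membered ring. Two bonds form: C2-C5 and O4-C9. C2-C8, C3-O4 and C5-C9 each drop to a single bond, and C8-C3 rises to a double bond. The one changed group is the ethyl group in one member and the bromine atom in the other. On both sides it sits on C8, itself an atom whose bonds change.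

Neither the kind of energy nor the level changes: each number is an electronic reaction energy at B3LYP-D3(BJ)/def2-SVP; in the solvent model no structure is relaxed again: reactants and products stand as optimised in the gas phase; a difference of 1.0 kcal/mol or less is too close to call; above that, the lower reaction energy is the more negative or less positive one; a reaction energy is, for both members, the difference between the separate, relaxed molecules of the two sides, left-hand side subtracted from right-hand side. Taken in the gas phase, the reaction energy is -54.7 kcal/mol in the ethyl member's case and -58.2 kcal/mol in the bromo member's: a difference of 3.5 kcal/mol, and the bromo member lies lower. In a conductor-like polarizable continuum model of toluene the reaction energy of the ethyl member is -53.2 kcal/mol and that of the bromo member -56.5 kcal/mol: the bromo member is lower in reaction energy by 3.3 kcal/mol. The difference, the bromo member's reaction energy less the ethyl member's, is what a formal exchange would cost or give: the bromo member's reaction forwards together with the ethyl member's backwards. The ethyl member's reaction energy shifts by +1.5 kcal/mol between the gas phase and the conductor-like model of toluene; the bromo member's shifts by +1.7 kcal/mol: the difference goes from -3.5 kcal/mol to -3.3 kcal/mol, a change of 0.2 kcal/mol. In this class, where 112 pairs of 141 reactions are counted, a reaction energy shifts by 1.4 kcal/mol in the median, a difference by 0.3 kcal/mol (sizes only); eight in ten differences change by 0.7 kcal/mol at most; of 76 pairs with a lower member in the gas phase, that member is still the lower in the conductor-like model of toluene in 74, the other one in none, and the call is too close in 2; this pair was itself counted. If the pair is a new one of this class, carry the difference in the gas phase over unchanged; eight times out of ten the difference in the conductor-like model of toluene lies within 0.7 kcal/mol of that; the ranking is kept in 74 of 76 ranked pairs; one reaction energy alone shifts by 1.4 kcal/mol in the median, at least double the 0.3 kcal/mol of a difference; what is measured is the change of medium, not the error of the continuum model. In this pair the difference changes by 0.2 kcal/mol, within the rule's 0.7 kcal/mol; in the gas phase as in the conductor-like model of toluene, the lower reaction energy belongs to the bromo member.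

How often such an estimate holds was counted on some computed cases of the class; for further cases it may hold less often.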